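`CO[C:3]1=[CH:6][CH:2]=[CH:4]C1.[CH2:5]=[CH2:7]`

What exactly is being changed here? One position: the group on C3 of a five-membered ring that carries two carbon-carbon double bonds. Five groups are tried there: methoxy in `COC1=CC=CC1`, cyano in `N#CC1=CC=CC1`, ethyl in `CCC1=CC=CC1`, methyl in `CC1=CC=CC1` and chloro in `ClC1=CC=CC1`.

Before any comparison, what stays the same has to be pinned down. In every member the partner is ethene, `C=C`, and the reaction, written out for the methoxy member, is `CO[C:3]1=[CH:6][CH:2]=[CH:4]C1.[CH2:5]=[CH2:7]>>CO[C@:3]12C[C@H:4]([CH:2]=[CH:6]1)[CH2:7][CH2:5]2`. In the ring, C3 is double-bonded to C6, C6 is joined to C2, C2 is double-bonded to C4, and a methylene group links C4 back to C3. Ethene brings C5 and C7. Two bonds form, C3-C5 and C4-C7. C5-C7 drops to a single bond. C3-C6 drops to a single bond, C2-C4 drops to a single bond, and C6-C2 rises to a double bond. At the transition state of all five members, the reacting atoms C3, C6, C2, C4, C7 and C5 form a ring of six atoms.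

Where does the varied group sit relative to all this? It stands directly on C3, one of the two diene atoms that take up a new bond. The other such atom, C4, bears a hydrogen. The two ends of the diene are thus different as drawn in every member.

What do the groups have in common? Sorted by the atom that joins the group to C3, the members fall into three sets: carbon in the cyano, ethyl and methyl members, oxygen in the methoxy member, chlorine in the chloro member. Within the carbon set, ethyl and methyl are saturated chains, whereas the cyano carbon is triple-bonded to nitrogen.

What has to be known next is the height of the climb. Any height needs a convention, and here the level is ωB97M-V/def2-TZVP//B3LYP-D3(BJ)/def2-SVP in the gas phase and the energies are given in electronic energy, unless something else is named; a barrier is counted from the separated molecules. Do the methoxy and cyano members, with oxygen and carbon on C3, stand at one height? In the calculation, the barrier in electronic energy above the separated molecules at ωB97M-V/def2-TZVP//B3LYP-D3(BJ)/def2-SVP in the gas phase for the cyano member, 18.1 kcal/mol, is lower than that for the methoxy member, 19.3 kcal/mol. Do the two saturated chains differ from each other? Set side by side, the barrier in electronic energy above the separated molecules at ωB97M-V/def2-TZVP//B3LYP-D3(BJ)/def2-SVP in the gas phase for the ethyl member, 18.5 kcal/mol, and that for the methyl member, 18.5 kcal/mol, are about the same. One member remains, and its optimised structures yield a barrier of 17.9 kcal/mol in electronic energy above the separated molecules at ωB97M-V/def2-TZVP//B3LYP-D3(BJ)/def2-SVP in the gas phase for the chloro member. How wide is the whole spread? The five members span a range of 1.4 kcal/mol between the lowest and the highest value of the barrier in electronic energy above the separated molecules at ωB97M-V/def2-TZVP//B3LYP-D3(BJ)/def2-SVP in the gas phase in the series.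

Which other quantity changes from member to member along with these barriers? Each has to be asked about on its own. In each product, C3 is bonded to the varied group, the methylene group, C6 and C5, and the double bond of the ring frame joins C6 and C2. What is the energy of that product relative to the separate molecules? In rising order of the reaction energy in electronic energy between the separate, relaxed molecules of the two sides at ωB97M-V/def2-TZVP//B3LYP-D3(BJ)/def2-SVP in the gas phase: the chloro member, -33.2 kcal/mol; the ethyl member, -30.6 kcal/mol, and the methyl member, -30.6 kcal/mol, and the cyano member, -29.7 kcal/mol, about the same; the methoxy member, -28.3 kcal/mol.

A reaction energy describes the end of the path. What about the saddle point itself, and how far apart do C4 and C7 stand there? In rising order of the length of C4-C7 at the transition state: the cyano member, 2.16 Å, and the methoxy member, 2.16 Å, about the same; the methyl member, 2.21 Å, and the ethyl member, 2.22 Å, and the chloro member, 2.24 Å, about the same.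

The next measure is the bond order, and by bond order is meant the Wiberg bond order in the IAO basis, at B3LYP-D3(BJ)/def2-SVP. Where does the saddle point lie between the two sides? The transition state is early in all five members. What of the two new bonds individually? C3-C5 has covered 35% of the way to its product bond order at the transition state of the methoxy member, and C4-C7 has covered 42% of the way to its product bond order. The same question goes to the cyano group, and here C3-C5 has covered 35% of the way to its product bond order at the transition state of the cyano member, and C4-C7 has covered 42% of the way to its product bond order. What of the three remaining members? C4-C7 and C3-C5 are about equally far along at the transition state of the methyl member. Likewise, at the transition state of the ethyl member, C4-C7 and C3-C5 are about equally far along. The third case reads the same way: C4-C7 and C3-C5 are about equally far along at the transition state of the chloro member.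

How evenly do the bonds change in each member? The calculation assigns a synchronicity of 0.91 at the transition state of the methoxy member and a synchronicity of 0.92 at the transition state of the cyano member. The two saturated chains stand at a synchronicity of 0.97 at the transition state of the ethyl member and a synchronicity of 0.97 at the transition state of the methyl member. The chloro group remains, with a synchronicity of 0.98 at the transition state of the chloro member.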